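We begin with the rings of `O(c1c(C#Cc2c[cH:3][c:4](cc2)[C:6]([N:5]2[C@H:2](SC[C@H:7]2C(=O)O)c2ccccc2Cl)=[O:1])cccc1)C`, case A: a methoxyphenyl ring reaches through an alkyne to a benzene ring, and C4 of that ring, across from the alkyne, carries the carbonyl carbon C6, which joins N5 of a thiazolidine ring. That ring holds a sulfur atom, with a chlorophenyl group on C2 and a carboxylic acid on C7, and both of those carbons sit on N5. Beside it we draw `c1nc2ccc(N3[C@@H](c4c(ccc(F)c4)F)CCC3)cn2c1[C:11]([N:12]1[CH2:8]C([CH2:10]1)O)=[O:9]`, case B: an azetidine ring bears a hydroxyl group on the carbon across from N12, and N12 meets the carbonyl carbon C11. From C11 we pass to the imidazole half of a fused imidazole and pyridine pair; the pyridine half holds the nitrogen of a pyrrolidine, and that pyrrolidine bears a difluorophenyl group.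

In each the step is a rotation about the bond from carbon to nitrogen in a tertiary amide. At the axis the drawings look alike: a carbonyl carbon bears an aromatic ring and a nitrogen whose remaining bonds stay inside a saturated ring. OrbMol v2 (a neural network potential) gave both energies and geometries. The drawings part at the flanks: C2 and C7 each carry a substituent and belong to a ring with sulfur, whereas C8 and C10 are bare methylene carbons of the azetidine. The aromatic partner is a benzene ring in case A and an imidazole carbon beside the ring-fusion nitrogen in case B. At each point we watch the axis, the nitrogen and that aromatic partner.

Counting starts at the starting form, with gas-phase electronic energy. Going up, we read a barrier of 14.6 kcal/mol for case A. One starting conformer of each molecule was followed. Before the turn C7 of case A stands on the side of O1, and after the turn C2 does. We trace the swing on the board: the torsion O1-C6-N5-C2 of case A moves from about 160° through 61° in the transition structure to about -10°, and the dihedral angle O1-C6-N5-C7 of case A reads -67° at the transition state, against about 5° before the turn and about 180° after the turn. At the saddle point C7 and C2 of case A straddle the carbonyl plane and lean toward O1. C6-N5 of case A reads 1.45 Å in the transition state, against 1.38 Å before the turn and 1.37 Å after the turn, and at the transition state C6-O1 of case A comes to 1.21 Å; it is 1.22 Å before the turn and 1.22 Å after the turn. Before the turn the angle sum at N5 of case A is 354°, at the saddle point about 335°, after the turn 360°. The group joined through C4-C6 of case A turns as well: at the saddle point the twist about C4-C6 (zero when flat) of case A comes to about 0°; it is about 45° before the turn and about 65° after the turn. C6-C4 of case A moves from 1.50 Å through 1.48 Å at the transition state to 1.50 Å. We add a barrier of 11.7 kcal/mol for the way back of case A, and the step of case A ends 2.9 kcal/mol above its start. OrbMol v2 stands in for ωB97M-V with def2-TZVPD.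

Turning to the azetidine, we find a climb of 9.3 kcal/mol to the saddle point for case B. Before the turn C10 of case B stands on the side of O9, and after the turn C8 does. At the transition state C11-N12 of case B comes to 1.44 Å; it is 1.37 Å before the turn and 1.37 Å after the turn. The end minus the start of case B is 0.1 kcal/mol, too little to call one the lower. Each molecule has a single located transition state here, and more may exist. Which climb stands higher? The barrier of case A is 5.3 kcal/mol higher than that of case B. Before we credit that gap to the flanks of the nitrogen, we look again at both drawings, from the alkyne to the difluorophenyl group. The molecules differ in more than the groups beside the axis.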